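What sits on the reacting atoms of `C[O:9][C@@:7]1(CC2CC2)[N:4]=[N:2]1>>C[O:9][C:7]CC1CC1.[N:4]#[N:2]`? The carbon C7 carries a methoxy group through O9, and the methyl of that group stands on O9, one atom away from C7. The other substituent of C7 is a cyclopropylmethyl group: a methylene carbon bonded directly to C7, and on that methylene a cyclopropyl ring. As drawn, C7 thus holds four bonds: to O9, to the methylene carbon, to N4 and to N2. The two nitrogen atoms carry no group; each is bonded only to C7 and to the other nitrogen.

As drawn, from left to right, this step is a loss of dinitrogen from a diazirine to a carbene.

How is the starting molecule built? In `C[O:9][C@@:7]1(CC2CC2)[N:4]=[N:2]1`, the atoms C7, N4 and N2 close a three-membered ring, with a double bond between N4 and N2. The cyclopropyl group is another ring of three carbons, and the methylene carbon links it to C7.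

Which bonds break? C7-N4 breaks and C7-N2 breaks. Those are the two bonds lost in this step, and the ring of C7, N4 and N2 opens with them. No bond forms between atoms that were apart in the reactant. N4-N2 rises to a triple bond, as the drawn product shows.

What leaves, and what remains? The two nitrogen atoms leave as one molecule, `N#N`. The carbene `C[O:9][C:7]CC1CC1` remains, with C7 bonded to just two neighbours, O9 and the methylene carbon. O9-C7 is drawn as a single bond on both sides of the arrow. The methoxy group and the cyclopropylmethyl group stay attached to C7, and the cyclopropyl ring stays closed.

Where does the path run? It was followed from the saddle point to both ends: the diazirine at one end, the carbene and dinitrogen at the other.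

Energies are electronic, at B3LYP-D3(BJ)/def2-SVP in the gas phase, counted from the minimum at the reactant end of the path; how far a bond has come means the share made of its change in Wiberg bond order between the path's two ends. 27.8 kcal/mol is the barrier, +2.4 kcal/mol the reaction energy. The saddle point has C7-N4 at 2.01 Å (bond order 0.53) and C7-N2 at 1.71 Å (bond order 0.68).

36%: so far, on the mean, the two breaking bonds have come at the saddle point; over 54 steps of the class, computed alike, the median is 37%, and the middle eight tenths run from 31% to 42%: this step lies inside that span. Cut in two at their median reaction energy, +2.2 kcal/mol, these steps part so: the half with the lower reaction energies has its saddle points at a median of 35%, the other half at 41%: in this class the bonds have come less far at the saddle points of the steps with the lower reaction energies; this step is of the half with the higher reaction energies. Its class beside two others computed alike, in the order of their median reaction energies; each gives that median and the median of how far the bonds have come at the saddle points: a 1,3-dipolar cycloaddition of a nitrile imine to an alkyne, 156 steps: -108.0 kcal/mol, 15%; a transfer of two hydrogens from formic acid to an imine, drawn as one step, 75 steps: -19.4 kcal/mol, 50%; this step's class, 54 steps: +2.2 kcal/mol, 37%. Eight of ten or more of the steps of this step's class keep within 6 points of its median; allow for as much on a next step of the class; less far the lower that next step's reaction energy. With the geometries unchanged, a better level, ωB97M-V/def2-TZVP, gives this step a reaction energy of -2.9 kcal/mol. In electronic energy the step is therefore downhill, not uphill. At ωB97M-V/def2-TZVP the median reaction energy for this step's class would be about -3 kcal/mol in place of +2.2 kcal/mol, so over half of the steps counted for it are downhill, not uphill.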